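`Clc1ccc([C:8]#[N+:7][S-:3])cc1.c1coc([C:6]#[CH:9])n1>>Clc1ccc(-[c:8]2[n:7][s:3][c:6](-c3ncco3)[cH:9]2)cc1`

`Clc1ccc([C:8]#[N+:7][S-:3])cc1.C[C:6]#[CH:9]>>C[c:6]1[s:3][n:7][c:8](-c2ccc(Cl)cc2)[cH:9]1`

Read from left to right, both reactions drawn here are of one class: each is a 1,3-dipolar cycloaddition of a nitrile sulfide to an alkyne.

Same in both: the nitrile sulfide, with C8 triple-bonded to N7 and N7 joined to S3, a formal positive charge on N7 and a formal negative charge on S3. C8 carries a para-chlorophenyl ring. The other partner is a terminal alkyne in each case, C6 triple-bonded to C9, with a hydrogen on C9.

Each reaction forms two bonds: C8-C9 forms and S3-C6 forms. As drawn, no bond breaks. C8-N7 and C9-C6 are triple bonds in the reactants and ring bonds in the products.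

The one change is the group on C6: an oxazol-2-yl ring in the oxazol-2-yl member, a methyl group in the methyl member. That places the group directly on an atom that gains a bond, the new one to S3. The oxazole is a five-membered ring holding one oxygen and one nitrogen, attached through the carbon between those two.

Each product is an isothiazole, a five-membered ring of one sulfur, one nitrogen and three carbons. Going round it: S3, N7, C8, C9, C6, and back to S3. The para-chlorophenyl ring stays on C8, the hydrogen stays on C9, and the varied group stays on C6.

The zero of both barriers is the separated molecules; every barrier below is computed at B3LYP-D3(BJ)/def2-SVP in the gas phase; two barriers that lie 1.0 kcal/mol or less apart count as too close to call; one set of geometries, from B3LYP-D3(BJ)/def2-SVP, serves both kinds of energy, and the harmonic frequencies come from there too; to get the zero-point-corrected energy, the harmonic vibrations' zero-point energy is added to the electronic energy.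

The barriers in electronic energy are 5.0 kcal/mol for the oxazol-2-yl member and 7.8 kcal/mol for the methyl member, a gap of 2.8 kcal/mol with the oxazol-2-yl member as the lower.

In the zero-point-corrected energy one finds a barrier of 5.3 kcal/mol for the oxazol-2-yl member and of 8.5 kcal/mol for the methyl member: the two lie 3.2 kcal/mol apart, and the oxazol-2-yl member has the lower barrier.

From electronic energy to the zero-point-corrected energy the oxazol-2-yl member's barrier moves by +0.3 kcal/mol and the methyl member's by +0.7 kcal/mol; the gap, the methyl member's barrier less the oxazol-2-yl member's, goes from +2.8 kcal/mol to +3.2 kcal/mol: a move of 0.4 kcal/mol.

Across 312 counted pairs of 247 reactions in this class, 0.4 kcal/mol is the median size of a barrier's move and 0.1 kcal/mol that of a gap's; eight of ten gaps move by 0.3 kcal/mol or less; of the 99 pairs whose gap is called in electronic energy, the order in the zero-point-corrected energy is the same in 96, the reverse in none and too close to call in 3; this pair is one of those counted.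

Turning to a further pair of the class, what the gap is in electronic energy serves as the estimate in the zero-point-corrected energy, and eight of ten stay within 0.3 kcal/mol of that; the barriers themselves move at least twice as far: 0.4 kcal/mol in the median against 0.1 kcal/mol; what is counted is what the change of the kind of energy does to a pair's gap, not the error of the harmonic treatment.

For this pair the gap's move is 0.4 kcal/mol: beyond the 0.3 kcal/mol that covers eight cases of ten; the order of the two holds, with the oxazol-2-yl member the lower in electronic energy as in the zero-point-corrected energy.

How often such an estimate holds was counted on some computed cases of the class; for further cases it may hold less often.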